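`[Rh+2:4]<-1<-2<-3<-4(<-[n:6]5c(-c6ccc7[nH]ccc7[cH:1]6)cnc6[nH]c(=O)n(c65)CC5CCOCC5)([O:2]C(=[O:3])C)<-[cH]5[cH]1[cH-]4[cH]2[cH]53`

A: The organic partner is an indole whose six-membered ring carries a pyrazine, and that pyrazine is fused to a five-membered cyclic urea with a tetrahydropyran ring on a methylene link at one urea nitrogen. It is bound to Rh4 through the pyrazine nitrogen N6. `[Rh+2:4]<-1<-2<-3<-4(<-[n:6]5c(-c6ccc7[nH]ccc7[cH:1]6)cnc6[nH]c(=O)n(c65)CC5CCOCC5)([O:2]C(=[O:3])C)<-[cH]5[cH]1[cH-]4[cH]2[cH]53>>[Rh+2:4]<-1<-2<-3<-4<-5(<-[O:2]=C(C)[OH:3])(<-[cH-]6[cH]1[cH]4[cH]2[cH]36)[c:1]1c2c([nH]cc2)ccc1-c1cnc2c(n(CC3CCOCC3)c([nH]2)=O)[n:6]51`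

B: Both energies and geometries were taken from OrbMol v2, which is a neural network potential.

A: What takes place on this complex?

B: What happens here is a carbon-hydrogen cleavage at rhodium in which a bound carboxylate takes the hydrogen.

A: Which atoms take part?

B: By the drawing, Rh4-C1 and H1-O3 form, and C1-H1 breaks. C1 is the indole carbon beside the carbon that carries the pyrazine. In the product form a five-membered ring closes through Rh4, N6 and C1, and acetic acid stays on the metal through O2.

A: What else sits on the metal at the start?

B: At the start Rh4 bears cyclopentadienyl and acetate.

A: Does C1 already reach the metal there?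

B: It is not drawn, but at the start C1 is in contact with Rh4.

A: How does the new metal-carbon bond develop along the path?

B: Rh4-C1 is 2.42 Å in the reactant form, 2.16 Å in the transition state and 2.02 Å in the product form. The angle N6-Rh4-C1 is 78° in the transition state and 79° in the product form.

A: And how far along is the hydrogen at the saddle?

B: C1-H1 is 1.09 Å in the reactant form and 1.28 Å at the transition state, and at the saddle point H1-O3 is 1.36 Å, in the product form 0.98 Å. At the saddle point the angle C1-H1-O3 comes to 172°.

A: Does O2 keep its place on the metal while O3 takes the hydrogen?

B: Rh4-O2 is 2.08 Å at the saddle, against 2.04 Å in the reactant form and 2.15 Å in the product form. The angle O2-Rh4-C1 measures 96° at the saddle point.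

A: How were the energies obtained?

B: OrbMol v2 aims to copy ωB97M-V/def2-TZVPD, and a small network taught at that level on similar steps corrected its electronic energies.

A: What charge does the system carry?

B: The complex is a cation with one charge, computed without a counterion.

A: And what does the step cost?

B: Energies are gas-phase electronic energy, measured from the starting minimum. The step takes a climb of 5.9 kcal/mol to the saddle point. The barrier belongs to one starting conformer.

A: Which form serves as the zero?

B: The barrier is counted from the form with one free carboxylate arm, not from the chelate.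

A: Where does the path finish?

B: The end lies 13.5 kcal/mol below the start. The product form then faces a barrier of 19.4 kcal/mol for the way back. Zero-point energy is left out of the electronic energies, while a hydrogen moves in this step.

A: Do the neighbouring steps have numbers too?

B: Only this one step of the cycle was calculated.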